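Faced with `O=c1[c:8]([Cl:4])c(OCc2nnc(-c3ccc(F)cc3)s2)cnn1C(C)(C)C.c1ccn[n-:6]1>>[n:6]1(-[c:8]2c(cnn(C(C)(C)C)c2=O)OCc2nnc(s2)-c2ccc(cc2)F)cccn1.[Cl-:4]`, the forecaster reasoned that the pyrazolide would be a reactive anion in the gas phase. The drawing shows an attack of an anionic nucleophile on a halogen-bearing aromatic carbon. Two bonds change: C8-N6 forms and C8-Cl4 breaks. In the substrate C8 carries the chlorine and is bonded to the carbonyl carbon of the ring and to the ring carbon that bears the ether oxygen. The pyrazolide brings N6, a ring nitrogen with the formal negative charge.

The forecaster thought that the charge of the anion would be spread over two nitrogens and an aromatic ring. That spreading should leave only a moderately strong nucleophile. The forecaster argued that the pairing of anion and substrate would be well stabilised before any bond changes. This stabilisation should keep the barrier from vanishing. The forecaster expected the neighbouring ring carbonyl to withdraw electrons inductively and to polarise the carbon-chlorine bond. It reasoned that attack at C8 would push charge mainly onto the alkoxy-bearing carbon and then into the ring carbon-nitrogen double bond. The carbonyl oxygen would receive little of it directly. The alkoxy group should donate electrons at that spot and should disfavour a stable anionic adduct. The forecaster judged that chloride would be a good leaving group. A weakly stabilised adduct and such a leaving group should give a displacement through a single transition state. C8-N6 should be well formed there but clearly longer than a normal single bond. C8-Cl4 should be stretched beyond its normal length. The forecaster assumed that the loss of translational and rotational freedom would be largely paid before the transition state. The free energy barrier should then stay close to the electronic one.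

Both energies and geometries rest on a neural network potential, OrbMol v2. Barriers count from the partners' complex, in gas-phase free energy (Grimme's treatment of low modes, 1 atm and 298 K). On the height of the step, the calculation yields a barrier that comes to 18.1 kcal/mol. The blind guess of 14.0 kcal/mol for the barrier proved 4.1 kcal/mol too low. The overall step carries a -28.3 kcal/mol reaction energy from the first minimum to the last, where the products remain together as one complex. One conformer and arrangement of the partners was followed, and a lower one may exist.

GFN2-xTB yielded both the charges and the Wiberg bond orders. The pyrazolide has given up electron density at the transition state, and the substrate has taken up electron density at the saddle point. The computed saddle point has a C8-N6 bond order of 0.42 in the transition state, beside a C8-Cl4 bond order of 0.94. The attacking nitrogen sits with C8-N6 measuring 1.93 Å in the transition state. The forecast of 1.90 Å for C8-N6 ended up 0.03 Å too short. The finished bond comes with C8-N6 at 1.41 Å at the product end of the path. On the chlorine side the computation returns C8-Cl4 at 1.72 Å in the path's first minimum, against C8-Cl4 measuring 1.76 Å in the transition state. The guess of 2.05 Å for C8-Cl4 lay 0.29 Å too long. The potential mimics ωB97M-V with def2-TZVPD. The energy of the saddle point was lowered by three tenths of a kcal/mol, to match DFT on related steps.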